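`C/[N+:8]([CH2-:5])=[CH:9]/[C:7](C)=O.C[Se][CH:3]=[CH2:1]>>C[Se][C@@H:3]1[CH2:5][N:8](C)[C@@H:9]([C:7](C)=O)[CH2:1]1`

`C/[N+:8]([CH2-:5])=[CH:9]/[C:7](C)=O.FC(F)(F)[CH:3]=[CH2:1]>>C[N:8]1[CH2:5][C@H:3](C(F)(F)F)[CH2:1][C@H:9]1[C:7](C)=O`

The two reactions shown share their class: either one, taken from left to right as drawn, is a 1,3-dipolar cycloaddition of an azomethine ylide to an alkene.

The left-hand side of both members holds the same azomethine ylide: N8 bears a methyl group and a formal positive charge, C5 is a methylene end with a formal negative charge, and a double bond joins N8 to C9, which carries an acetyl group through C7. Beside the ylide stands an alkene with its double bond between C1 and C3, where C1 is a methylene end and C3 carries one substituent. In the methylseleno member this substituent is the methylseleno group, bound through selenium; in the trifluoromethyl member it is the trifluoromethyl group, bound through its carbon. The right-hand side of each reaction is a single neutral molecule with a saturated five-membered ring of N8, C5, C3, C1 and C9. Two bonds form, C9-C1 and C5-C3, and they close this ring. C1-C3 drops to a single bond. The carbon-nitrogen double bond of the ylide is a single bond on the right-hand side, and the two formal charges are gone. No pair of atoms bonded on the left-hand side is parted on the right-hand side. The one group changed from member to member stands directly on C3, an atom whose bonds change: on the alkene carbon on the left-hand side, on the ring carbon bonded to C5 and C1 on the right-hand side.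

Reactants and products keep their gas-phase structures, and the solvent model is applied to these in a single-point calculation; the four reaction energies are electronic energies, computed at B3LYP-D3(BJ)/def2-SVP; two reaction energies within 1.0 kcal/mol of each other are too close to call; otherwise the more negative one is named as the lower; either member's reaction energy is a difference between the separate, relaxed molecules of the two sides: right-hand side less left-hand side.

For the reaction energy in the gas phase the calculation returns -49.8 kcal/mol for the methylseleno member and -54.0 kcal/mol for the trifluoromethyl member; the trifluoromethyl member's reaction energy is the lower of the two, by 4.2 kcal/mol.

In a conductor-like polarizable continuum model of acetonitrile the methylseleno member shows a reaction energy of -45.7 kcal/mol, the trifluoromethyl member one of -49.2 kcal/mol: a difference of 3.5 kcal/mol, and the trifluoromethyl member lies lower.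

Run the trifluoromethyl member's reaction forwards and the methylseleno member's backwards, on paper: the energy of that exchange is the trifluoromethyl member's reaction energy less the methylseleno member's.

As the medium changes, the methylseleno member's reaction energy shifts by +4.1 kcal/mol, the trifluoromethyl member's by +4.8 kcal/mol; the difference was -4.2 kcal/mol and becomes -3.5 kcal/mol: a change of 0.7 kcal/mol.

From 354 reactions of this class 381 pairs were formed and counted: a pair's difference changes by a median of 0.5 kcal/mol, against 4.3 kcal/mol for a reaction energy alone, both as sizes; in eight pairs out of ten the change is 1.0 kcal/mol or less; a lower member can be named in the gas phase in 298 pairs: in the conductor-like model of acetonitrile the same member is lower in 280, the other in none, and the call is too close in 18; this pair was itself counted.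

In the case of one more pair from this class, take the difference in the conductor-like model of acetonitrile to be its value in the gas phase: within 1.0 kcal/mol of that value eight times out of ten; the lower member stays the lower in 280 of 298 pairs that can be ranked; one reaction energy alone shifts by 4.3 kcal/mol in the median, at least double the 0.5 kcal/mol of a difference; the counts compare one setting with the other and give no verdict on the continuum model.

This pair's own difference changes by 0.7 kcal/mol between the two settings, within the rule's 1.0 kcal/mol; in the gas phase as in the conductor-like model of acetonitrile, the lower reaction energy belongs to the trifluoromethyl member.

How often such an estimate holds was counted on some computed cases of the class; for further cases it may hold less often.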